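Which bonds change when this six-membered ring gives up sulfur dioxide, and how high is the barrier?

Begin with what the drawing shows at the reacting atoms: `O=[S@@:9]1[CH2:7][C:2](c2ccccc2F)=[CH:3][CH2:4][O:5]1>>O=[S:9]=[O:5].Fc1ccccc1[C:2](=[CH2:7])[CH:3]=[CH2:4]`. The step drawn here, read from left to right, is a retro-hetero-Diels-Alder loss of sulfur dioxide from a sultine to a diene.

The reactant is a six-membered ring, and going round it from sulfur the atoms are S9, O5, C4, C3, C2 and C7. S9 has two ring bonds, one to O5 and one to C7, and it also carries an exocyclic oxygen. As drawn, S9 is a stereocentre. O5 stands between S9 and C4. C4 and C7 are both methylene carbons: C4 is bonded to O5 and C3, and C7 is bonded to S9 and C2. The ring's carbon-carbon double bond joins C2 and C3. C3 carries one hydrogen, and C2 carries a fluorophenyl group, with the fluorine ortho to the bond that links this aromatic ring to C2. None of the bonds of the fluorophenyl group changes.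

Now for the bonds of the ring. Two bonds break: C7-S9 and C4-O5. In the same step, C7-C2 rises to a double bond and C3-C4 rises to a double bond, while C2-C3 drops to a single bond. O5-S9 also rises to a double bond. The six-membered ring is gone, and two molecules stand in its place. One is sulfur dioxide, in which S9 now bears O5 and the exocyclic oxygen by double bonds. The other is an open-chain diene, with C7 and C4 as its new methylene ends and the fluorophenyl group still on C2.

The geometries come from B3LYP-D3(BJ)/def2-SVP; the barriers, electronic energies in the gas phase, count from the reactant at its lowest located minimum. At M06-2X/def2-TZVP this step's barrier is 25.0 kcal/mol, at ωB97M-V/def2-TZVP 24.2 kcal/mol: a move by -0.8 kcal/mol. Its class, 105 steps computed alike, has a median of -0.4 kcal/mol for that change, with eight of ten from -1.0 kcal/mol to +0.3 kcal/mol: this step lies inside that span. Between M06-2X/def2-TZVP and ωB97M-V/def2-TZVP the class's median move is small, -0.4 kcal/mol: on a next step of this class computed alike it is the allowance that counts: 0.7 kcal/mol around the barrier at M06-2X/def2-TZVP with the median added, as in eight of ten or more of these steps. On this step itself 25.0 kcal/mol with the median added gives 24.6 kcal/mol, 0.4 kcal/mol from the 24.2 kcal/mol at ωB97M-V/def2-TZVP: within that allowance; without the median added the miss is 0.8 kcal/mol; this step is itself among the 105 steps counted.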